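How high is the barrier of this step, and how much does that number depend on the level of theory?

Two bonds have to be made in `Cl/[CH:1]=[CH:6]/[CH:5]=[CH2:2].N#Cc1cccc([CH:8]=[O:4])c1>>N#Cc1cccc([C@H:8]2[CH2:2][CH:5]=[CH:6][C@@H:1](Cl)[O:4]2)c1`: C2-C8 and C1-O4. C2 is the methylene end of the diene and C1 is its chlorine-bearing end, while C8 is the aldehyde carbon on the benzene ring with the cyano group and O4 is the aldehyde oxygen. Now read the drawing around the new ring. C5-C6 rises to a double bond. C2-C5 and C6-C1 each drop to a single bond, and C8-O4 drops to a single bond as well. The step drawn here, read from left to right, is a hetero-Diels-Alder reaction of a diene with a heterodienophile.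

Let us turn to your question. At the saddle point of this step the reacting atoms form a ring of six atoms, and its shape is endo. That saddle point and the minima on both sides were optimised at B3LYP-D3(BJ)/def2-SVP in gas phase, and every other level here is a single point on those geometries. So your question splits into three. What does a single point at B3LYP/6-31G(d) do to the barrier? What does one at M06-2X/6-31G(d) do? And how high does the barrier stand at each level?

Before any number, we need the convention: energies are given in electronic energy at B3LYP-D3(BJ)/def2-SVP in the gas phase and a barrier is counted from the separated molecules, unless something else is named. Take the shifts first. With B3LYP-D3(BJ)/def2-SVP as the reference, B3LYP/6-31G(d)//B3LYP-D3(BJ)/def2-SVP gives a barrier, counted from the separated molecules, that is 9.7 kcal/mol higher, in electronic energy in the gas phase. Now the second single point: with B3LYP-D3(BJ)/def2-SVP as the reference, M06-2X/6-31G(d)//B3LYP-D3(BJ)/def2-SVP gives a barrier, counted from the separated molecules, that is 1.9 kcal/mol higher, in electronic energy in the gas phase. That brings us to the barriers themselves. With the saddle point and the minima on both sides kept as optimised at B3LYP-D3(BJ)/def2-SVP, the barrier in electronic energy above the separated molecules in the gas phase comes to 18.4 kcal/mol at B3LYP-D3(BJ)/def2-SVP, 28.1 kcal/mol at B3LYP/6-31G(d) and 20.3 kcal/mol at M06-2X/6-31G(d).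

You will also want the other end of the step. What lies between the two sides of the drawing? The calculation gives a -26.5 kcal/mol reaction energy at B3LYP-D3(BJ)/def2-SVP in the gas phase, in electronic energy, between the separate, relaxed molecules of the two sides. Beside it stands a -15.8 kcal/mol reaction energy at B3LYP/6-31G(d)//B3LYP-D3(BJ)/def2-SVP in the gas phase, in electronic energy, between the separate, relaxed molecules of the two sides. The remaining single point comes out as a -31.8 kcal/mol reaction energy at M06-2X/6-31G(d)//B3LYP-D3(BJ)/def2-SVP in the gas phase, in electronic energy, between the separate, relaxed molecules of the two sides.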